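Which bonds change in the step `O=[S@:2]1[O:3][CH2:9][CH:8]=[CH:7][C@H:4]1C1CCCC1>>O=[S:2]=[O:3].C1CCC(/[CH:4]=[CH:7]/[CH:8]=[CH2:9])C1`, and how high is its barrier? A cyclopentyl group and one hydrogen sit on C4, which is bonded to S2 and to the alkene carbon C7. S2 carries a doubly bonded exocyclic oxygen that bears no label, and its remaining neighbour is O3. O3 is bonded to C9, a methylene carbon, and C9 is bonded to C8, the partner of C7 in the carbon-carbon double bond of the reactant. As drawn, from left to right, this step is a retro-hetero-Diels-Alder loss of sulfur dioxide from a sultine to a diene.

The reactant is a six-membered ring of S2, O3, C9, C8, C7 and C4, with a cyclopentane ring as its substituent on C4 and with S2 and C4 drawn as stereocentres. Two bonds of that ring break: C4-S2 and C9-O3. Their loss separates a three-atom unit of sulfur and its two oxygens from a chain of four carbons, C4, C7, C8 and C9. In the chain, C4-C7 rises to a double bond, C8-C9 rises to a double bond, and C7-C8 drops to a single bond. In the sulfur unit, O3-S2 rises to a double bond. The products are sulfur dioxide, in which S2 now bears two doubly bonded oxygens, and a diene whose new C4-C7 double bond is drawn trans, with C4 bearing the cyclopentyl group and one hydrogen, and with C9 now a terminal methylene. At the saddle point the reacting atoms form a ring of six atoms, and the shape of the transition state is endo.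

Both barriers are electronic energies in the gas phase, counted from the reactant at its lowest located minimum, on geometries from B3LYP-D3(BJ)/def2-SVP. From M06-2X/def2-TZVP to ωB97M-V/def2-TZVP this step's barrier goes from 24.9 kcal/mol to 24.6 kcal/mol: by -0.3 kcal/mol. The class's own record, 82 steps computed alike: a median move of -0.1 kcal/mol, eight of ten from -0.9 kcal/mol to +0.4 kcal/mol: this step lies inside that span. A small median move, -0.1 kcal/mol: what counts on a next step of this class computed alike is the allowance, 0.8 kcal/mol around the barrier at M06-2X/def2-TZVP with the median added: it held in eight of ten or more of these steps. For this step too the sum came within the allowance: 24.8 kcal/mol, 0.2 kcal/mol from its barrier at ωB97M-V/def2-TZVP; with nothing added the two barriers lie 0.3 kcal/mol apart; this step is itself among the 82 steps counted.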